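`C[N:4]=[C:9]=[N:8]C.Fc1c(F)c(F)c([C:10](=[O:5])[OH:6])c(F)c1F`

Which groups sit on the reacting atoms? Each nitrogen of the carbodiimide, N4 and N8, carries one methyl group, and the central carbon C9 stands between them with no further substituent. The carboxyl carbon C10 of the acid is attached to a benzene ring. Five fluorine atoms stand on that ring, one on every carbon that does not bear the carboxyl group. Within the carboxyl group, C10 is doubly bonded to O5 and singly bonded to O6, and O6 holds H6. Drawn in full, the reaction is `C[N:4]=[C:9]=[N:8]C.Fc1c(F)c(F)c([C:10](=[O:5])[OH:6])c(F)c1F>>C[NH:4]/[C:9](=[N:8]/C)[O:5][C:10](c1c(F)c(F)c(F)c(F)c1F)=[O:6]`.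

What kind of step is this?

As drawn, from left to right, this step is an addition of a carboxylic acid to a carbodiimide over a ring of six, giving the O-acylisourea.

What stands on each side? On the left are two separate neutral molecules, dimethylcarbodiimide and pentafluorobenzoic acid. On the right is one neutral molecule, `C/N=C(/NC)OC(=O)c1c(F)c(F)c(F)c(F)c1F`, which holds every atom of both.

Which bonds are new, and which are gone? Two bonds form: C9-O5 joins the acid to the central carbon of the carbodiimide, and N4-H6 places the hydrogen of the acid on nitrogen. One bond breaks, O6-H6. N4-C9 drops to a single bond. O5-C10 drops to a single bond as well, and C10-O6 rises to a double bond.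

What surrounds the reacting atoms on the product side? C9 bears three heteroatoms: N4, N8 and O5. N4 bears a methyl group and the former H6. O5 bridges C9 and C10, and O6 is the carbonyl oxygen on C10.

By reaction energy is meant the difference between the separate, relaxed molecules of the two sides; one set of geometries, optimised at B3LYP-D3(BJ)/def2-SVP, serves both levels; the comparison is of electronic energies in the gas phase. This step's reaction energy reads -21.4 kcal/mol at B3LYP-D3(BJ)/def2-SVP and -18.8 kcal/mol at ωB97M-V/def2-TZVP; the shift is +2.6 kcal/mol. Within the class, over 49 counted steps, the same change of level shifts the reaction energy by +2.3 kcal/mol in the median, by +2.0 kcal/mol to +3.1 kcal/mol in eight of ten; among those counted, this step lies inside that span. On a further step of the class, the estimate of the reaction energy at ωB97M-V/def2-TZVP is the value at B3LYP-D3(BJ)/def2-SVP plus 2.3 kcal/mol; the margin is 0.8 kcal/mol, as far as that span reaches from the median; what the margin covers is the shift's spread among the counted steps, not the error of either level. For this step the rule yields -21.4 kcal/mol plus 2.3 kcal/mol, that is -19.1 kcal/mol, where ωB97M-V/def2-TZVP gives -18.8 kcal/mol; the difference, 0.3 kcal/mol, is inside the margin.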